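`CS[c:6]1o[cH:7][cH:9][cH:8]1.C/[CH:2]=[CH:3]/C=O`

The structures as drawn put a methylsulfanyl group on C6, a ring carbon beside the oxygen of a furan, and a formyl group on C3 of an alkene whose other carbon, C2, bears a methyl group: `CS[c:6]1o[cH:7][cH:9][cH:8]1.C/[CH:2]=[CH:3]/C=O>>CS[C@@:6]12O[C@@H:7]([CH:9]=[CH:8]1)[C@@H:2](C)[C@@H:3]2C=O`. As drawn, from left to right, this step is a Diels-Alder reaction. The furan carries its single substituent at C6, and C7 is the carbon on the opposite side of the ring oxygen, with one hydrogen. The other reactant is crotonaldehyde, with its methyl and formyl groups trans across C3-C2. The product is one bicyclic molecule in which the ring oxygen bridges C6 and C7. Two bonds form: C6-C3 and C7-C2. No bond is drawn as breaking. C3-C2 drops to a single bond. C6-C8 and C9-C7 each drop to a single bond, and C8-C9 rises to a double bond. The new carbocycle has six members: C6, C3, C2, C7, C9 and C8. C6 now bears the methylsulfanyl group at a bridgehead, and C7 is the bridgehead that keeps its hydrogen. C6, C7, C2 and C3 are all stereocentres in the product as drawn. The transition state of the step is exo, with the formyl group as the reference group, and s-cis at the carbonyl group on C3. The level is B3LYP-D3(BJ)/def2-SVP in the gas phase, for geometries and harmonic frequencies too; in this class two molecules become one; both reaction energies are taken between the separate, relaxed molecules of the two sides, the reactant side's energy being taken off the product side's; each species counts as an ideal gas at 1 atm, 298.15 K. This step's reaction energy is -6.0 kcal/mol in electronic energy and 11.8 kcal/mol in free energy: a correction of +17.8 kcal/mol. The entropy term alone comes to +15.3 kcal/mol: the product is one molecule where two moved and turned freely, and that motion is now vibration; the remaining +2.5 kcal/mol of the correction comes from zero-point energy and thermal enthalpy. Across all classes, over 22,021 computed steps in which two molecules become one (none larger than 28 non-hydrogen atoms), the median of the corrections is +18.1 kcal/mol and four in five fall between +16.1 kcal/mol and +19.7 kcal/mol; a step of an unknown class can go by this: add 18.1 kcal/mol to its electronic reaction energy, give or take 2.0 kcal/mol. The margin is too narrow for some kinds of joining, though, whose correction is only about 15 kcal/mol. Among 4,078 counted steps of this class the median correction is +18.9 kcal/mol; +17.3 kcal/mol to +19.7 kcal/mol holds four in five; this step's own correction lies inside that range. On a further step of the class the estimate of the reaction energy in free energy is its electronic reaction energy plus 18.9 kcal/mol, give or take 1.6 kcal/mol, as far as that range reaches from the median; what the margin covers is the correction's spread, not the error of a reaction energy. This step by the coarser rule: 12.1 kcal/mol, against 11.8 kcal/mol from the calculation, a gap of 0.3 kcal/mol, inside that rule's margin of 2.0 kcal/mol. With the class known, -6.0 kcal/mol plus 18.9 kcal/mol comes to 12.9 kcal/mol, which leaves 1.1 kcal/mol to the computed 11.8 kcal/mol, inside the class's margin of 1.6 kcal/mol; here the coarser rule comes nearer.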